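The bromo member `C[C@@H]1N=NCC=C1Br` and the cyclopropyl member `C[C@@H]1N=NCC=C1C1CC1` are six-membered rings with a nitrogen-nitrogen double bond, and they differ in one group. In the labelled form `C[C@@H:4]1[N:2]=[N:9][CH2:6][CH:3]=[C:7]1Br`, that group stands on C7, with a methyl group on the neighbouring C4 and a hydrogen on C3. Both members give a diene and dinitrogen, written for the bromo member as `C[C@@H:4]1[N:2]=[N:9][CH2:6][CH:3]=[C:7]1Br>>C/[CH:4]=[C:7](/Br)[CH:3]=[CH2:6].[N:2]#[N:9]`. C4-N2 breaks and C6-N9 breaks. C4-C7 rises to a double bond, C3-C6 rises to a double bond, N2-N9 rises to a triple bond, and C7-C3 drops to a single bond. C7 itself neither forms nor breaks a bond; it carries the group and stands next to C4, an atom that breaks its bond to N2. C6 stands two bonds away from C7, beyond C3.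

What does a change at this position do to the barrier, and what does it do to the two breaking bonds? Unless something else is named, an energy here is an electronic energy at ωB97M-V/def2-TZVP on geometries from B3LYP-D3(BJ)/def2-SVP in the gas phase, and a barrier is counted from the reactant at its lowest located minimum. Set side by side, going from the bromo member to the cyclopropyl member raises the barrier in electronic energy above the reactant at its lowest located minimum at ωB97M-V/def2-TZVP//B3LYP-D3(BJ)/def2-SVP in the gas phase by 1.9 kcal/mol, from 16.4 kcal/mol to 18.3 kcal/mol.

The breaking bond on the neighbour of C7 is C4-N2, and the other is C6-N9. How far has each come at the transition state? By bond order is meant the Wiberg bond order in the IAO basis, by charge the IAO charge, at B3LYP-D3(BJ)/def2-SVP. At the transition state of the bromo member, C6-N9 and C4-N2 are about equally far along. Turning to the other group, at the transition state of the cyclopropyl member, C6-N9 and C4-N2 are about equally far along. Where does the saddle point lie between reactant and products? The transition state is central in both members. And the charges on the four atoms of the breaking bonds, and the evenness of the change? The two members are about the same in the mean share of their change in bond order that the two breaking bonds have made, the charge on C4, the charge on C6, the charge on N9, the charge on N2 and the synchronicity, all at the transition state.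

The end of the step is the next thing to look at. The reaction energy in electronic energy between the separate, relaxed molecules of the two sides at ωB97M-V/def2-TZVP//B3LYP-D3(BJ)/def2-SVP in the gas phase for the bromo member, -36.1 kcal/mol, is lower than that for the cyclopropyl member, -34.4 kcal/mol. The geometry calculations carry barriers of their own, and the first is a barrier of 13.1 kcal/mol in electronic energy above the reactant at its lowest located minimum at B3LYP-D3(BJ)/def2-SVP in the gas phase for the bromo member. Next comes a barrier of 14.1 kcal/mol in electronic energy above the reactant at its lowest located minimum at B3LYP-D3(BJ)/def2-SVP in the gas phase for the cyclopropyl member.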